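The bonds to be made in `CC(=O)[N-:3]/[N+:4](C)=[N:1]/C.c1cc([C:5]#[CH:2])co1>>CC(=O)[N:3]1[N:4](C)[N:1](C)[C:5](c2ccoc2)=[CH:2]1` are N1-C5, which joins the end nitrogen N1 to the alkyne carbon C5, and N3-C2, which joins the opposite end nitrogen N3 to the alkyne carbon C2; no bond is drawn as breaking. One reactant is an open chain of three nitrogen atoms: N3, N4 and N1. N3 carries a formal negative charge and an acetyl group, attached through the carbonyl carbon. N4, the middle atom, carries a formal positive charge and a methyl group, and it is double-bonded to N1, which bears a methyl group of its own. The other reactant is a furan ring with an ethynyl group on a ring carbon that is not bonded to the ring oxygen. C5 is the alkyne carbon attached to that ring carbon, and C2 is the alkyne carbon at the open end, bearing one hydrogen. In the product, N1-N4 drops to a single bond, and C5-C2, a triple bond in the alkyne, is a double bond. The new ring has five atoms, N3, N4, N1, C5 and C2, and it carries no formal charge. Of this reaction's class 46 reactions are computed by us and summarised on a card (the numbers of one class's reactions, counted together); each is, as drawn, a 1,3-dipolar cycloaddition of an azimine to an alkyne; they all pair an azimine that bears methyl groups on its middle nitrogen and one end nitrogen and a group on the other, with a terminal alkyne; of each the card counts the path that bonds the substituted carbon of the alkyne to the methyl-bearing end nitrogen of the dipole; they have 15 to 19 non-hydrogen atoms in all. The level is ωB97M-V/def2-TZVP//B3LYP-D3(BJ)/def2-SVP in the gas phase, the energies are electronic, and a barrier counts from the separated molecules. The card's barriers: median 13.3 kcal/mol; eight in ten from 10.8 kcal/mol to 17.9 kcal/mol. For a member left out, the estimate by the others' median lies 2.4 kcal/mol from its calculated barrier on the mean; it comes within two kcal/mol for 48% of the members. For this reaction the estimate, the median of the other members, is 13.3 kcal/mol. For this reaction the calculation gives a barrier of 12.4 kcal/mol. That lies inside the span of the card's middle eight tenths. By 0.9 kcal/mol the estimate is too high: a miss smaller than the card's mean error, 2.4 kcal/mol. At the saddle point, N1-C5 measures 2.08 Å to 2.27 Å in eight of ten of the card's reactions, 2.13 Å by the card's estimate and 2.24 Å in the calculation; N3-C2 measures 2.05 Å to 2.25 Å in eight of ten of the card's reactions, 2.16 Å by the card's estimate and 2.08 Å in the calculation. The estimate has the two forming bonds equally long to within 0.03 Å; in the calculation N1-C5 is the longer.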